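I start with the drawn reactant, `C=[C:3]([O:6]C)[C:7](C)=[C:9]=[O:4]`. C3 carries a terminal methylene group and the methoxy oxygen O6. Next to it sits C7, which bears a methyl group. C7 is doubly bonded to C9, and C9 is doubly bonded to O4. That is a cumulated end.

Now the product, `C=[C:3]=[C:7](C)[C:9](=[O:4])[O:6]C`. O6 has left C3 and sits on C9. So O6-C9 forms and C3-O6 breaks. C3-C7 rises to a double bond. C7-C9 drops to a single bond. C9 now holds O4 and the methoxy group, an ester group. C3 ends up doubly bonded on both sides.

I count the atoms that take part. O6, C3, C7, C9. At the saddle point the reacting atoms form a ring of four atoms. The methoxy group travels across it from one carbon to the other.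

What is open? How high is the climb for this shift? What energy separates the two ends of the path? And how does each number move when I keep the structures and change the level?

I fix the convention before any energy: barriers are counted from the minimum at the reactant end of the path; unless something else is named they are given in electronic energy, in the gas phase, at B3LYP-D3(BJ)/def2-SVP.

I take the geometry's own level to begin with. For the climb the calculation gives a 38.5 kcal/mol barrier in electronic energy above the minimum at the reactant end of the path at B3LYP-D3(BJ)/def2-SVP in the gas phase. For the two ends it gives a -6.3 kcal/mol reaction energy in electronic energy between the minima at the two ends of the path at B3LYP-D3(BJ)/def2-SVP in the gas phase.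

Next level, same structures. Here the calculation gives a 43.0 kcal/mol barrier in electronic energy above the minimum at the reactant end of the path at M06-2X/def2-TZVP//B3LYP-D3(BJ)/def2-SVP in the gas phase. Set against the starting level, in electronic energy in the gas phase, the change from B3LYP-D3(BJ)/def2-SVP to M06-2X/def2-TZVP//B3LYP-D3(BJ)/def2-SVP raises the barrier, counted from the minimum at the reactant end of the path, by 4.5 kcal/mol. Between the ends the calculation gives a -6.1 kcal/mol reaction energy in electronic energy between the minima at the two ends of the path at M06-2X/def2-TZVP//B3LYP-D3(BJ)/def2-SVP in the gas phase.

Third level, same structures again. The calculation gives a 40.0 kcal/mol barrier in electronic energy above the minimum at the reactant end of the path at ωB97M-V/def2-TZVP//B3LYP-D3(BJ)/def2-SVP in the gas phase. For the ends it gives a -6.8 kcal/mol reaction energy in electronic energy between the minima at the two ends of the path at ωB97M-V/def2-TZVP//B3LYP-D3(BJ)/def2-SVP in the gas phase. As for the shift of the climb, in electronic energy in the gas phase, the change from B3LYP-D3(BJ)/def2-SVP to ωB97M-V/def2-TZVP//B3LYP-D3(BJ)/def2-SVP raises the barrier, counted from the minimum at the reactant end of the path, by 1.4 kcal/mol.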